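Two bonds to make in `CN(C)C(=O)[CH:5]=[N+:7]=[N-:3].NC(=O)[CH:9]=[CH2:6]>>CN(C)C(=O)[C@@H:5]1[N:7]=[N:3][C@@H:9](C(N)=O)[CH2:6]1`: C5-C6 and N3-C9. Nothing breaks outright; the other changes happen on bonds that stay. C5-N7 drops to a single bond, and C6-C9 drops to a single bond. N7-N3 is drawn double on both sides of the arrow.

Start with the diazo compound. C5 carries one hydrogen and the dimethylamide carbonyl, and it is joined to N7, which is joined to the terminal N3. As drawn, N7 has a formal plus and N3 a formal minus. The other molecule is an acrylamide: C9 carries one hydrogen and the primary amide group, C6 is the methylene end, and C6-C9 is the alkene double bond.

Which end meets which? The product settles that: C5, the carbon end of the chain, takes the methylene C6, and the terminal N3 takes C9, the carbon with the amide on it. Walk round the ring in `CN(C)C(=O)[C@H:5]1[CH2:6][C@H:9](C(N)=O)[N:3]=[N:7]1`: C5, N7, N3, C9, C6 and back to C5, five atoms, with N7-N3 as its one double bond. The drawing has lost both formal charges. Each of the three carbons starts in a double bond as drawn and ends with single bonds only. No hydrogen moves: C5 keeps its one, C9 its one, C6 its two. Neither amide group has an atom among the reacting ones, and both ride along as substituents, on C5 and on C9.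

Both new bonds belong to one step, and at its saddle point the reacting atoms form a ring of five atoms. How high is that saddle point?

No structure was relaxed in a solvent: each number there rests on single points at the gas-phase geometries and is set against the gas phase; energies are electronic, at B3LYP-D3(BJ)/def2-SVP, the barrier counted from the complex of the two partners; 0.5 kcal/mol or less counts as about the same. For this step the calculation finds a barrier of 18.7 kcal/mol in the gas phase. With the conductor-like model, acetonitrile lowers the barrier by 1.0 kcal/mol; toluene lowers it by 0.5 kcal/mol: the second counts as about the same as in the gas phase. With SMD, acetonitrile lowers the barrier by 1.5 kcal/mol; toluene lowers it by 0.9 kcal/mol. Each ring carbon next to a nitrogen, C5 and C9, carries an amide group. The conductor-like model and SMD lie within 0.5 kcal/mol of each other in the barrier, for each solvent. Charges are IAO charges. The labelled atoms are C5, the diazo carbon; N7 and N3, the central and terminal nitrogens; C9, the alkene carbon with the amide; and C6, the methylene end: C5-C6 forms, N3-C9 forms, C5-N7 drops to a single bond, C6-C9 drops to a single bond, and N7-N3 stays drawn double. At the transition state the labelled atoms bear 0.22 e less charge, signs aside, than at the reactant end of the path. Take 100 steps computed alike whose labelled atoms bear over 0.10 e less charge, signs aside, at the transition state: acetonitrile in the conductor-like model lowers the barrier in 31 of them, leaves it about the same in 36 and raises it in 33; this step is among the 31 with the lower barrier; in SMD acetonitrile lowers this step's barrier.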